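Two bonds have to be made in `CC(=O)[C:5]#[N+:7][O-:8].c1ccc([C:2]#[CH:6])nc1>>CC(=O)[c:5]1[n:7][o:8][c:2](-c2ccccn2)[cH:6]1`, and none has to be broken outright: C5-C6 forms between the carbon of one partner and the terminal carbon of the other, and O8-C2 forms between the oxygen of the first partner and the inner alkyne carbon of the second. At the same atoms, the triple bond C5-N7 drops to a double bond, and the triple bond C6-C2 drops to a double bond. The first partner is a small molecule built on the chain C5, N7, O8, with a formal positive charge on N7 and a formal negative charge on O8. An acetyl group sits on C5, joined through its carbonyl carbon, and O8 carries no further substituent. The second partner is an ethynylpyridine. Its C6 bears one hydrogen, and its C2 is bonded to a pyridine ring at the ring carbon next to the ring nitrogen. The product contains a new ring of five atoms, in which nitrogen and oxygen are neighbours. In that ring C5 bears the acetyl group, C2 the pyridine ring and C6 its hydrogen.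

42 reactions that we have computed ourselves make up a card (a summary in numbers, counted over reactions of one class) of this reaction's class: each is, as drawn, a 1,3-dipolar cycloaddition of a nitrile oxide to an alkyne; they all pair a nitrile oxide with a terminal alkyne; the card takes, of each reaction, the path that bonds the substituted carbon of the alkyne to the oxygen end of the dipole. The level is ωB97M-V/def2-TZVP//B3LYP-D3(BJ)/def2-SVP in the gas phase, the energies are electronic, and a barrier counts from the separated molecules. From 8.6 kcal/mol to 14.7 kcal/mol run the middle eight tenths of the card's barriers; the median of all is 11.2 kcal/mol. The card's test on itself: each member is left out in turn and given the median of the others; the mean absolute error is 2.3 kcal/mol, and 50% of the estimates lie within two kcal/mol. The estimate for this reaction is 11.3 kcal/mol: the median of the members beside it. This reaction's barrier from the calculation itself is 10.3 kcal/mol. This barrier lies inside the span in which eight of ten of the card's barriers lie. The estimate missed by 1.0 kcal/mol, too high; that is smaller than the card's mean error of 2.3 kcal/mol. At the saddle point, for C5-C6 the card's middle eight tenths run from 2.10 Å to 2.21 Å, the card's estimate is 2.16 Å, the calculated length 2.11 Å; for O8-C2 the card's middle eight tenths run from 2.39 Å to 3.02 Å, the card's estimate is 2.68 Å, the calculated length 2.88 Å.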